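How do I read this step from its structures, and how far apart do its barriers lie in two kinds of calculation?

Start with the groups in the drawing, `CO[C@:8]1(C(C)(C)C)[CH:6]=[CH:2][C:5]1=O>>CO/[C:8](C(C)(C)C)=[CH:6]/[CH:2]=[C:5]=O`: C8 carries a methoxy group and a tert-butyl group, C5 carries a doubly bonded oxygen, and C2 and C6 each carry one hydrogen. The step drawn here, read from left to right, is an electrocyclic ring opening of a cyclobutenone to a vinylketene.

Take the reactant slowly. It is a four-membered ring ketone with one carbon-carbon double bond inside the ring. Going round that ring, the atoms are C5, C2, C6 and C8, and C8 is bonded back to C5. C8 bears no hydrogen: its four neighbours are the methoxy oxygen, the central carbon of the tert-butyl group, C6 and C5. It is also a stereocentre, drawn with one configuration.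

Now read across the arrow. Exactly one bond breaks, and that is C5-C8, the ring bond between the ketone carbon and the carbon with the two substituents. Three further bonds change their order. C5-C2 rises to a double bond. C6-C8 rises to a double bond. C2-C6 drops to a single bond. The methoxy group and the tert-butyl group stay on C8, and the two hydrogens stay on C2 and C6.

What is new in the product is an open chain with a ketene end: C5 now bears two double bonds, one to its oxygen and one to C2. C8 is now a doubly bonded carbon and a stereocentre no longer, and the drawing places its methoxy group and C2 on opposite sides of the C6-C8 double bond.

Gas phase, electronic energies, barriers from the reactant at its lowest located minimum; the geometries come from B3LYP-D3(BJ)/def2-SVP. This step's barrier is 28.4 kcal/mol at M06-2X/def2-TZVP and 29.4 kcal/mol at ωB97M-V/def2-TZVP: it moves by +1.0 kcal/mol. Of its class 578 steps are computed alike: for them that move has a median of +0.8 kcal/mol, and eight of ten lie between +0.4 kcal/mol and +1.2 kcal/mol: this step lies inside that span. What to allow for on a next step of this class computed alike: 0.4 kcal/mol around the barrier at M06-2X/def2-TZVP with the class's median added, as in eight of ten or more of these steps. This step's own sum, 29.2 kcal/mol, misses its barrier at ωB97M-V/def2-TZVP by 0.2 kcal/mol: within the allowance.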